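`C[S@:7](=[O:5])[CH2:8][CH2:3]c1cccc(Cl)c1`

Question: which bonds change in this step, and what stands at its reacting atoms?

S7 carries a methyl group and the oxygen O5, has a configuration defined as drawn, and is bonded to the methylene carbon C8. C8 is bonded to C3, a methylene carbon that carries H3 and a phenyl ring with chlorine meta to C3. The reaction as drawn is `C[S@:7](=[O:5])[CH2:8][CH2:3]c1cccc(Cl)c1>>C[S:7][OH:5].Clc1cccc([CH:3]=[CH2:8])c1`. As drawn, from left to right, this step is a sulfoxide syn elimination.

H3 passes from C3 to O5: the H3-O5 bond forms and the H3-C3 bond breaks. The C8-S7 bond breaks as well, S7-O5 drops to a single bond, and C3-C8 rises to a double bond. One of the two products is methanesulfenic acid, in which S7 holds the methyl group and O5, and O5 holds the former H3: `CSO`. The other is meta-chlorostyrene, `[CH2:8]=[CH:3]c1cccc(Cl)c1`, whose vinyl group consists of C3 and the terminal methylene carbon C8.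

The zero of every barrier is the reactant at its lowest located minimum; every structure stays as optimised in the gas phase; a solvent model changes the energy alone; the barriers told here are electronic energies, all at B3LYP-D3(BJ)/def2-SVP. This step's barrier stands at 23.5 kcal/mol in the gas phase and at 24.2 kcal/mol in a conductor-like polarizable continuum model of acetonitrile, and the shift is +0.7 kcal/mol. Looking at all 106 counted steps of this class, the same change of medium shifts the barrier by +2.0 kcal/mol in the median, and by +0.8 kcal/mol to +3.0 kcal/mol in eight of ten; this step, itself counted, lies below that span. For a further step that belongs to this class, add 2.0 kcal/mol to its barrier in the gas phase to estimate the one in the conductor-like model of acetonitrile; that estimate has a margin of 1.2 kcal/mol (so far does the span reach from its median); no error of a continuum model is in that margin, only the spread of the shift; at 1.2 kcal/mol the margin is over half of the median's 2.0 kcal/mol: the rule says which way the barrier shifts rather than how far. For the step at hand, 23.5 kcal/mol plus 2.0 kcal/mol gives 25.5 kcal/mol, while the conductor-like model of acetonitrile gives 24.2 kcal/mol; the two lie 1.3 kcal/mol apart, outside the margin; the barrier in the gas phase, left as it is, lies 0.7 kcal/mol from the value computed in the conductor-like model of acetonitrile: nearer than the rule's estimate. This step's gas-phase barrier is better taken from ωB97M-V/def2-TZVP, which on the same geometries gives 33.8 kcal/mol.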